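The forecaster had the drawn structures, the list of bonds that change, and the level and medium of the calculation; it had no computed geometry, energy or bond order. The reaction is `N[C@@H:1]([C:5](=O)O)[C:7](O)=[CH2:6]>>N/[CH:1]=[C:7](\O)[CH2:6][C:5](=O)O`. In the reactant `[CH2:6]=[C:7](O)[C@@H:1](N)[C:5](=O)O`, C1 carries the amino group, the carboxyl carbon C5 and the enol carbon C7, and C7 is double-bonded to the methylene carbon C6. In the product `N/[CH:1]=[C:7](\O)[CH2:6][C:5](=O)O`, the carboxyl group stands on C6. Between these two pictures C1-C5 breaks and C5-C6 forms. C7-C6 drops to a single bond, while C1-C7 rises to a double bond. The reacting atoms C1, C5, C6 and C7 form a ring of four atoms at the saddle point.

The forecaster reasoned that a shift of a carbon substituent over a three-carbon unit should be intrinsically difficult. It pictured the carboxyl carbon bridging the two outer carbons, with both the breaking and the forming bond expected to be long. The forecaster thought that the amino and hydroxyl groups would help by feeding electron density into the three-carbon fragment. It reasoned that the carboxyl group could take up some negative character on the migrating carbon, so that the cost should come out somewhat below that of an unsubstituted carbon shift. The forecaster assumed a bonding change of almost equal weight on both sides and a reaction energy close to zero, and it concluded that the transition state should be central. The breaking bond was expected to be marginally the longer of the two, since the forecaster held that the carboxyl carbon leaves a more substituted centre.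

Geometry comes before energy. At the saddle point the calculation gives lengths of 1.76 Å for C5-C6 and 1.77 Å for C1-C5 at the transition state. For what follows, charges are IAO charges and bond orders are Wiberg bond orders in the IAO basis, at B3LYP-D3(BJ)/def2-SVP on the data set's geometries. The calculation gives a C5-C6 bond order of 0.65 at the transition state and a C1-C5 bond order of 0.62. On how far each has come: C5-C6 stands at 67% of its change in bond order, and C1-C5 stands at 34% of its change in bond order. For the pair, on average the two forming and breaking bonds stand at 51% of their change in bond order. The two bonds of the carbon backbone show a C1-C7 bond order of 1.08 and a C7-C6 bond order of 1.13. The charges put C5 with a charge of 0.49 e, C1 with a charge of -0.14 e and C6 with a charge of -0.38 e.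

The question of height needs a convention: energies are given in electronic energy at B3LYP-D3/TZVP in the gas phase, unless something else is named, and a barrier is counted from the reactant as the data set optimised it on its own. The energies are the RGD1 data set's own, at B3LYP-D3/TZVP; the set assigned the saddle point to this reaction with a trained classifier and reports no path followed from it at a DFT level; bond orders and charges are ours, at B3LYP-D3(BJ)/def2-SVP on the data set's geometries. For the forward step the calculation gives a barrier of 60.0 kcal/mol in electronic energy at B3LYP-D3/TZVP in the gas phase (above the reactant as the data set optimised it on its own). Between the two sides it gives a reaction energy of -8.0 kcal/mol in electronic energy at B3LYP-D3/TZVP in the gas phase (between the molecules of the two sides, each as the data set optimised it on its own). At this level, the calculation puts the reaction further downhill than the forecaster assumed. For the way back it gives a reverse barrier of 67.9 kcal/mol in electronic energy at B3LYP-D3/TZVP in the gas phase (above the product as the data set optimised it on its own).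

The guesses can now be taken item by item. On the height: the blind forecast of 55.0 kcal/mol for the barrier in electronic energy at B3LYP-D3/TZVP in the gas phase (above the reactant as the data set optimised it on its own) came out 5.0 kcal/mol too low. On the place of the saddle point between the two sides: the blind forecast that the transition state would be central holds: the transition state is central. On the forming bond: the blind forecast of 2.10 Å for C5-C6 at the transition state came out 0.34 Å too long. On the breaking bond: the forecast of 2.15 Å for C1-C5 came out 0.38 Å too long.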